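How high is the barrier of this step, and how far does that number depend on the level of theory?

Let us begin with the structures as drawn: `Clc1ccc([C:7]#[N+:8][S-:2])cc1.C[C:6](C=O)=[CH2:4]>>C[C@@:6]1(C=O)[S:2][N:8]=[C:7](c2ccc(Cl)cc2)[CH2:4]1`. On the left, C7 carries a chlorophenyl ring, with the chlorine opposite the point of attachment, and C7 is triply bonded to N8. N8 bears a positive formal charge, and S2, at the end of that chain, bears a negative one. In the other molecule, C6 carries a methyl group and a formyl group, and its double bond runs to C4, a methylene end.

Now read across to the right. Two bonds form, C7-C4 and S2-C6, so a ring closes: S2, N8, C7, C4 and C6 make up a five-membered ring. C4-C6 drops to a single bond, C7-N8 is drawn as a double bond, and the product as drawn carries no formal charges.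

The step drawn here, read from left to right, is a 1,3-dipolar cycloaddition of a nitrile sulfide to an alkene.

Two questions are open. How high does the saddle point lie above the separated molecules? And how far does that figure differ from one level of theory to another?

A barrier always belongs to some level, so we must begin with where the geometries come from. The saddle point and the minima on both sides were optimised at B3LYP-D3(BJ)/def2-SVP, and each other level is a single point on those same geometries. The level is B3LYP-D3(BJ)/def2-SVP in the gas phase and the energies are given in electronic energy, unless something else is named; a barrier is counted from the separated molecules.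

Take the shifts before the barriers themselves, one single-point level at a time. In electronic energy in the gas phase, the change from B3LYP-D3(BJ)/def2-SVP to PBE0-D3(BJ)/def2-TZVP//B3LYP-D3(BJ)/def2-SVP raises the barrier, counted from the separated molecules, by 2.2 kcal/mol. Now the second single-point level. In electronic energy in the gas phase, the change from B3LYP-D3(BJ)/def2-SVP to ωB97X-D/def2-SVP//B3LYP-D3(BJ)/def2-SVP raises the barrier, counted from the separated molecules, by 4.3 kcal/mol.

With both shifts in view, we can turn to the barriers, starting from the geometry's own level and keeping the same order. On the geometries optimised at B3LYP-D3(BJ)/def2-SVP, the saddle point's and those of the minima on both sides, the barrier in electronic energy above the separated molecules in the gas phase comes to 2.8 kcal/mol at B3LYP-D3(BJ)/def2-SVP, 5.0 kcal/mol at PBE0-D3(BJ)/def2-TZVP and 7.0 kcal/mol at ωB97X-D/def2-SVP.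

What about the two ends of the step, the separated reactants and the ring product? For this pair, the calculation gives a reaction energy in electronic energy between the separate, relaxed molecules of the two sides at B3LYP-D3(BJ)/def2-SVP in the gas phase that comes to -41.7 kcal/mol. Beside it stands a reaction energy in electronic energy between the separate, relaxed molecules of the two sides at PBE0-D3(BJ)/def2-TZVP//B3LYP-D3(BJ)/def2-SVP in the gas phase that comes to -48.8 kcal/mol. Then comes a reaction energy in electronic energy between the separate, relaxed molecules of the two sides at ωB97X-D/def2-SVP//B3LYP-D3(BJ)/def2-SVP in the gas phase that comes to -48.7 kcal/mol.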